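What sits at the reacting atoms of this step, and which bonds are new on the product side?

Let us read the groups off the drawing: `F[C:10]([CH:3]=[C:4]=[O:5])=[O:9].C[CH:1]=[O:2]>>C[C@H:1]1[O:9][C:10](F)=[CH:3][C:4](=[O:5])[O:2]1`. As drawn, from left to right, this step is a [4+2] cycloaddition of an alpha-oxoketene with a carbonyl compound to a 1,3-dioxin-4-one.

On the left stands the alpha-oxoketene. Its carbon C10 carries a fluorine atom and the doubly bonded oxygen O9, and it is joined to C3, which bears one hydrogen and is doubly bonded to the ketene carbon C4, with O5 on that carbon. Its partner is acetaldehyde, whose carbonyl carbon C1 carries a methyl group and a hydrogen, with O2 as its oxygen. On the right stands a single molecule with a six-membered ring. That ring runs from C1 through O9, C10, C3, C4 and O2 back to C1. Two bonds form: O9-C1 and C4-O2. No bond breaks. C10-C3 rises to a double bond, while O9-C10, C3-C4 and C1-O2 each drop to a single bond.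

All energies are electronic energies in the gas phase; each reaction energy is taken between the separate, relaxed molecules of the two sides; the geometries come from B3LYP-D3(BJ)/def2-SVP and stay the same at both levels. This step's reaction energy is -22.7 kcal/mol at M06-2X/def2-TZVP and -20.1 kcal/mol at ωB97M-V/def2-TZVP: a shift of +2.6 kcal/mol. For this class (473 counted steps), the shift has a median of +1.9 kcal/mol, eight of ten from +1.2 kcal/mol to +2.5 kcal/mol; among those counted, this step lies over that span. As to a further step of the class, its reaction energy at M06-2X/def2-TZVP plus 1.9 kcal/mol stands for the one at ωB97M-V/def2-TZVP, allowing 0.7 kcal/mol, that span's farthest reach from its median; it is the shift's spread that the margin measures: how near either level comes to the true value is another matter. Worked on this step, -22.7 kcal/mol plus 1.9 kcal/mol makes -20.8 kcal/mol; the calculation at ωB97M-V/def2-TZVP has -20.1 kcal/mol; the difference, 0.7 kcal/mol, is inside the margin; a step beyond the span's end nearer the median can still lie inside the margin, which is the span's longer side.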